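The bonds that have to be made and broken carry their atom labels in the reaction as drawn: `COC(=O)[C:6]1=[CH:9][C@H:2]2C[C@@](C)(SC)[C@@H:5]1[O:8][C:4]2=O>>COC(=O)[C:6]1=[CH:5][C@](C)(SC)C[CH:2]=[CH:9]1.O=[C:4]=[O:8]`. As drawn, from left to right, this step is a retro-Diels-Alder loss of carbon dioxide from the bicyclic adduct of a 2-pyrone and an alkene. C2-C4 and C5-O8 break, and no new bond joins two atoms that were apart. The reactant is a bridged lactone built on a six-membered carbon ring, which runs from C6 to C9, C2, a methylene carbon, a quaternary carbon, C5 and back to C6. C9-C6 is the one double bond drawn in that ring. C2 and C5 are the bridgeheads, and each bears one hydrogen. A two-atom bridge spans them: C2 is bonded to the carbonyl carbon C4, C5 is bonded to the ring oxygen O8, and C4 and O8 are bonded to each other. The quaternary carbon next to C5 carries a methyl group and a methylthio group. C6 bears the methyl ester group, and C9 bears one hydrogen. C9-C6 drops to a single bond. C2-C9 and C6-C5 each rise to a double bond, and the six-membered ring now holds two conjugated double bonds. O8-C4 rises to a double bond, and C4 and O8 depart as carbon dioxide. Both barriers count from the reactant at its lowest located minimum, at B3LYP-D3(BJ)/def2-SVP in the gas phase, with geometries and harmonic frequencies of that level; in this class one molecule passes through the saddle point. To the electronic barrier is added the change in zero-point energy, the energy that a molecule's vibrations keep even at absolute zero. With zero-point energy the barrier of this step reads 28.2 kcal/mol, in electronic energy 31.0 kcal/mol: they differ by the correction, -2.8 kcal/mol. In the 413 steps counted for this class the median correction is -2.6 kcal/mol, four in five from -2.7 kcal/mol to -2.4 kcal/mol; this step's correction lies under that range. The class's lesson for a further step: electronic barrier less 2.6 kcal/mol for the barrier with zero-point energy; a margin of 0.2 kcal/mol covered at least four in five counted steps. 31.0 kcal/mol less 2.6 kcal/mol leaves 28.4 kcal/mol; computed: 28.2 kcal/mol; the gap, 0.2 kcal/mol, lies inside the margin; the margin is the longer of that range's two sides from the median, so a step beyond the end nearer the median can still lie inside it.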